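Let us put the step on the board: `[H]/N=[CH:9]\C.C/[CH:4]=[C:6](\N)[CH3:8]>>[H]/N=[C:9](\C)[CH:4](C)[C:6](N)=[CH2:8].[H][H]`. The forecaster pictured a concerted six-center transfer in which C4 and C9 would join and H9 and H8 would leave as a hydrogen molecule. To keep our labels straight, partner A is `[H]/N=[CH:9]\C`, which bears H9 and C9, and partner B is `C/[CH:4]=[C:6](/[CH3:8])N`, which bears H8, C4, C6 and C8.

Partner A has a carbon-nitrogen double bond, and its carbon C9 also carries H9 and a methyl group. Partner B has a double bond between C4 and C6. C4 carries a methyl group, and C6 carries an amino group and the methyl carbon C8, which holds H8. We draw the arrows round the ring C4, C9, H9, H8, C8, C6 and back to C4, six atoms in all. C4-C9 forms and H8-H9 forms, while C9-H9 breaks and C8-H8 breaks. C6-C4 drops to a single bond and C8-C6 rises to a double bond. The nitrogen of partner A stays doubly bonded to C9 throughout.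

Back to that first picture. The forecaster reasoned that a step expelling a hydrogen molecule should be very costly in itself. It expected C9-H9 and C8-H8 to stretch a long way before H8-H9 gave much back. The forecaster argued that the geometry would force H9 and H8 toward each other across the ring. It reasoned that the nitrogen on C6 should raise the electron density at C4 and favor attack on C9. It expected that aid to lower the cost only modestly. The forecaster reasoned that H8-H9 would have to be nearly formed for any stabilization to appear. It therefore expected a late transition state, with H8-H9 close to its final length and C4-C9 well on its way. It guessed a figure for the barrier and a length for each of the two forming bonds.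

Now we turn to the calculation. The level is ωB97M-V/def2-TZVP//B3LYP-D3(BJ)/def2-SVP in the gas phase and the energies are given in electronic energy, unless something else is named; a barrier is counted from the complex of the two partners. We start with the cost of bending each partner into its place at the saddle point. The 68.0 kcal/mol of electronic energy to distort partner A, the 50.4 kcal/mol of electronic energy to distort partner B and the electronic interaction energy of -62.0 kcal/mol between them add up to the barrier of 56.4 kcal/mol in electronic energy above the separated molecules at B3LYP-D3(BJ)/def2-SVP in the gas phase. Side by side on the board, the electronic distortion energy of partner A at B3LYP-D3(BJ)/def2-SVP in the gas phase, 68.0 kcal/mol, is larger than that of partner B, 50.4 kcal/mol. The number we came for is a 69.6 kcal/mol barrier in electronic energy above the complex of the two partners at ωB97M-V/def2-TZVP//B3LYP-D3(BJ)/def2-SVP in the gas phase. The blind forecast of 60.0 kcal/mol for the barrier in electronic energy above the complex of the two partners at ωB97M-V/def2-TZVP//B3LYP-D3(BJ)/def2-SVP in the gas phase lies 9.6 kcal/mol under the calculated value. Across the path we also write down a reaction energy of 13.5 kcal/mol in electronic energy between the minima at the two ends of the path at ωB97M-V/def2-TZVP//B3LYP-D3(BJ)/def2-SVP in the gas phase.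

Let us look at the ring itself. Take the pair of hydrogens: the optimised structure has H8-H9 at 1.07 Å at the transition state. The forecast of 0.90 Å for H8-H9 is 0.17 Å shorter than the calculated value. We mark beside it H8-H9 at 0.76 Å at the product end of the path. The new carbon-carbon contact stands with C4-C9 at 1.65 Å at the transition state. The forecast of 2.10 Å for C4-C9 is 0.45 Å longer than the calculated value. The board also gets C4-C9 at 1.53 Å at the product end of the path. The two bonds that break start from C9-H9 at 1.10 Å at the reactant end of the path and C8-H8 at 1.11 Å. At the saddle point we write C9-H9 at 1.44 Å at the transition state and C8-H8 at 1.37 Å.

Next we ask how far each bond has come. Bond orders are Wiberg bond orders in the IAO basis and charges are IAO charges, at B3LYP-D3(BJ)/def2-SVP. The two forming bonds show H8-H9 with a bond order of 0.35 at the transition state and C4-C9 with a bond order of 0.82. The two breaking bonds show C9-H9 with a bond order of 0.46 and C8-H8 with a bond order of 0.50. The carbon frame of partner B carries C6-C4 with a bond order of 1.08 and C8-C6 with a bond order of 1.33. Charge moves between the partners as well: partner A has taken up 0.30 e of charge at the transition state, and partner B has given up 0.30 e of charge at the transition state. On the hydrogen leaving C9 we write a charge of 0.13 e on H9 at the reactant end of the path and a charge of -0.05 e on H9 at the transition state.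

Now the progress of each bond, on one line of the board. H8-H9 has made 35% of its change in bond order, while C4-C9 has made 85% of its change in bond order. C9-H9 has made 50% of its change in bond order, and C8-H8 has made 48% of its change in bond order. Along the path H8-H9 lags behind C4-C9, and along the path C9-H9 and C8-H8 change together. The path has a single stage, and the calculation adds a synchronicity of 0.81 at the transition state. On average the four forming and breaking bonds stand at 55% of their change in bond order at the transition state. The blind forecast that the transition state would be late does not hold: the saddle point is central.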